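Let us start at the reactant end of the path, where every bond still stands as drawn. The molecule is `C[C@@:1](N)([O:3]N)[CH2:4][CH2:2]N`. Look at C1 and see what it carries: a methyl group, an amino group, the oxygen O3 with its own amino group, and the methylene C4. C4 in turn is bonded to the methylene C2, which holds the terminal amino group. The product is `C[C@:1](N)([CH2:2]N)[CH2:4][O:3]N`. Compare the two drawings and you can read off the whole change. C1-O3 breaks and C4-C2 breaks. C1-C2 forms and C4-O3 forms. In effect O3 and C2 swap places across the C1 to C4 link, which itself stays. How many atoms take part? Four, namely C1, O3, C4 and C2, and they make up a ring of four atoms at the transition state.

That leaves you with questions which the drawings alone do not settle. Where along the path does the transition state lie? How high is it? And do the four bonds change as a group or in sequence?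

To follow this we need conventions. For the bookkeeping of bonds, charges are IAO charges and bond orders are Wiberg bond orders in the IAO basis. For the energies, the level is B3LYP-D3(BJ)/def2-SVP in the gas phase and the energies are given in electronic energy, unless something else is named; a barrier is counted from the minimum at the reactant end of the path.

Now walk along the path. The place to watch is the oxygen on C1, and beside it the link between the two methylene groups. The calculation finds that at 25% of the stretch of the path in which the bonds change the electronic energy at B3LYP-D3(BJ)/def2-SVP in the gas phase is 37.9 kcal/mol above the minimum at the reactant end of the path, with C1-C2 at 2.46 Å (bond order 0.01), C4-O3 at 2.50 Å (0.01), C4-C2 at 1.56 Å (0.96), C1-O3 at 2.16 Å (0.49).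

Read the four entries one by one and note for yourself where each pair of atoms stands.

What about the sequence? For the new carbon-carbon bond, along the path C1-C2 lags behind C1-O3. And the bond that the oxygen makes to its new partner? Along the path C4-O3 lags behind C1-O3.

Where is the top? In the computed profile the transition state lies at 61% of the stretch of the path in which the bonds change. Getting there costs an 87.2 kcal/mol barrier in electronic energy above the minimum at the reactant end of the path at B3LYP-D3(BJ)/def2-SVP in the gas phase. With the energy evaluated a second time on the same geometry, you find a 93.7 kcal/mol barrier in electronic energy above the minimum at the reactant end of the path at ωB97M-V/def2-TZVP//B3LYP-D3(BJ)/def2-SVP in the gas phase.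

Is there a resting place anywhere on the way? The profile answers that the path runs in one stage.

Finally, go to the product end and look at the two new contacts, C2 at C1 and O3 at C4, and at the two old ones. There, at 97% of the stretch of the path in which the bonds change the electronic energy at B3LYP-D3(BJ)/def2-SVP in the gas phase is 35.6 kcal/mol above the minimum at the reactant end of the path, with C1-C2 at 1.95 Å (bond order 0.78), C4-O3 at 1.49 Å (0.91), C4-C2 at 2.54 Å (0.02), C1-O3 at 2.53 Å (0.03).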